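`[N-:8]=[N+:1]=[O:5].CCC[C:4]#[C:6]C`

Let us start with what is on the board. The alkyne has a triple bond between C4 and C6, with a propyl group on C4 and a methyl group on C6. Nothing else is attached to either carbon, and with its labels the molecule reads `CCC[C:4]#[C:6]C`. Its partner is nitrous oxide, `[N-:8]=[N+:1]=[O:5]`, a chain of three atoms with N1 in the middle, N8 at one end and O5 at the other.

The chain has two ends and the alkyne has two carbons, so there are two ways of laying one on the other. Which carbon does O5 go to? Path 1 is `[N-:8]=[N+:1]=[O:5].CCC[C:4]#[C:6]C>>CCC[c:4]1[n:8][n:1][o:5][c:6]1C`. Here O5-C6 forms and N8-C4 forms, and the product is `CCCc1nnoc1C`. Path 2 is `[N-:8]=[N+:1]=[O:5].CCC[C:4]#[C:6]C>>CCC[c:4]1[o:5][n:1][n:8][c:6]1C`. Here O5-C4 forms and N8-C6 forms, and the product is `CCC[c:4]1[o:5][n:1][n:8][c:6]1C`. Each product has a ring of five atoms, and in each ring N1 sits between N8 and O5. The two rings differ in one respect: on path 1 the propyl-bearing C4 is bonded to nitrogen and the methyl-bearing C6 to oxygen, and on path 2 C4 is bonded to oxygen and C6 to nitrogen.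

What should such a pair do? We have a blind forecast to hand, from a forecaster who saw the structures and no number. The forecaster reasoned that the two alkyne carbons would be electronically very similar. It thought that propyl would be a marginally better donor than methyl. That push should leave C6 fractionally richer in electrons and C4 fractionally poorer. The forecaster reasoned that the terminal nitrogen would prefer C4 and that the oxygen would prefer C6. The forecaster expected that path 1 would come out ahead by a hair. It judged that such a gap would be too small to tell the barriers apart. The forecaster concluded that the two barriers would be the same.

Now the barriers. Unless something else is named, an energy here is an electronic energy at ωB97M-V/def2-TZVP on geometries from B3LYP-D3(BJ)/def2-SVP in the gas phase and a barrier is counted from the separated molecules. The blind forecast that the two barriers would come out about the same holds: the barrier in electronic energy above the separated molecules at ωB97M-V/def2-TZVP//B3LYP-D3(BJ)/def2-SVP in the gas phase on path 1, 28.7 kcal/mol, and that on path 2, 28.8 kcal/mol, are about the same. Set side by side, the barrier in electronic energy above the separated molecules at ωB97M-V/def2-TZVP//B3LYP-D3(BJ)/def2-SVP in the gas phase of path 2 and that of path 1 lie 0.1 kcal/mol apart, which counts as about the same. Path 1 and path 2 lie too close to name a winner.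

What do the two transition states look like? In the calculation the reacting atoms form a ring of five atoms on both paths. Before we read the new bonds, one convention: the charges are IAO charges and the bond orders are of Wiberg's kind, in the IAO basis, at B3LYP-D3(BJ)/def2-SVP. How far has each new bond come? On the first path, O5-C6 has covered 22% of the way to its product bond order at the transition state of path 1, and N8-C4 has covered 30% of the way to its product bond order. On the second path, O5-C4 has covered 23% of the way to its product bond order at the transition state of path 2, and N8-C6 has covered 30% of the way to its product bond order. Where do these structures stand along the way? The transition state is early in both paths.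

Next we look at the charges, beginning with the two ends of the chain. The two paths are about the same in the charge on O5 and the charge on N8, all at the transition state. That leaves the alkyne carbons, where the two paths pair the atoms differently. On path 1, with O5 reaching for C6, the optimised structure shows a charge of 0.01 e on C6 at the transition state of path 1 and a charge of -0.04 e on C4. On path 2, with O5 reaching for C4, the optimised structure shows a charge of 0.00 e on C4 at the transition state of path 2 and a charge of -0.04 e on C6.

What of the two rings at the end of the paths? The reaction energy in electronic energy between the separate, relaxed molecules of the two sides at ωB97M-V/def2-TZVP//B3LYP-D3(BJ)/def2-SVP in the gas phase on path 1, -46.6 kcal/mol, and that on path 2, -46.3 kcal/mol, are about the same. One last comparison concerns the barriers again. The barrier in electronic energy above the separated molecules at B3LYP-D3(BJ)/def2-SVP in the gas phase on path 1, 23.5 kcal/mol, and that on path 2, 23.6 kcal/mol, are about the same.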